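`C/[CH:9]=[CH:4]\Cl.N#Cc1ccc([C:6](=[O:1])[O:8][OH:2])cc1>>C[C@H:9]1[C@@H:4](Cl)[O:2]1.N#Cc1ccc([C:6]([OH:1])=[O:8])cc1`

`C/[CH:9]=[CH:4]\Cl.Clc1ccc([C:6](=[O:1])[O:8][OH:2])cc1>>C[C@@H:9]1[C@H:4](Cl)[O:2]1.Clc1ccc([C:6]([OH:1])=[O:8])cc1`

As drawn, from left to right, either reaction is an epoxidation of an alkene by a peracid (the Prilezhaev reaction).

Both reactions share one alkene and one reacting core of the peracid. The alkene is a propene carrying a chlorine atom: C9 bears the methyl group and C4 bears the chlorine. In the peracid, C6 is the carbonyl carbon, double-bonded to O1 and single-bonded to O8; O8 is joined to O2, and O2 carries H2. In both the 4-cyanophenyl member and the 4-chlorophenyl member, O2 is the atom handed over to the alkene: C9-O2 forms and C4-O2 forms, while O2-O8 breaks and O2-H2 breaks. H2-O1 forms in the same step. C9-C4 drops to a single bond, C6-O1 drops to a single bond, and O8-C6 rises to a double bond.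

The one group that is changed is the aryl group on C6. In the 4-cyanophenyl member its ring carries a cyano group, and in the 4-chlorophenyl member a chlorine atom, each on the ring carbon opposite the one bonded to C6. This substituent sits on no atom that gains or loses a bond and next to none; it stands further off, across the ring from C6.

One product is an epoxide, a three-membered ring of two carbons and one oxygen. Its ring atoms are C9, C4 and O2, and the methyl group and the chlorine stay on their carbons. The other product is the benzoic acid carrying the member's own ring substituent, with the former H2 now on O1.

Gaps of 1.0 kcal/mol or less are left uncalled; either member's barrier starts from the separated molecules; both kinds of energy rest on the geometries computed at B3LYP-D3(BJ)/def2-SVP, and the harmonic frequencies are computed there too; the barriers are given at B3LYP-D3(BJ)/def2-SVP, in the gas phase, all of them; the zero-point-corrected energy is the electronic energy plus the zero-point energy of the harmonic vibrations. The barriers in electronic energy are 11.9 kcal/mol for the 4-cyanophenyl member and 13.1 kcal/mol for the 4-chlorophenyl member; between the two lies a gap of 1.2 kcal/mol, the 4-cyanophenyl member being the lower. In the zero-point-corrected energy, the 4-cyanophenyl member has a barrier of 11.7 kcal/mol and the 4-chlorophenyl member one of 12.9 kcal/mol; the 4-cyanophenyl member's is the lower by 1.2 kcal/mol. With the change of the kind of energy the 4-cyanophenyl member's barrier moves by -0.2 kcal/mol and the 4-chlorophenyl member's by -0.2 kcal/mol: taken as the 4-chlorophenyl member's barrier less the 4-cyanophenyl member's, the gap is +1.2 kcal/mol before the change and after, the same to the tenth. Across 551 counted pairs of 404 reactions in this class, the sizes of the moves have these medians: 0.2 kcal/mol for a barrier, 0.1 kcal/mol for a gap; for eight of ten gaps the move is 0.3 kcal/mol or less; the order that is called in electronic energy, in 390 pairs, stands in the zero-point-corrected energy in 380, is turned round in none and is too close to call in 10; the count takes in this pair too. When a further pair of the class is taken up, the gap in electronic energy stands for the gap in the zero-point-corrected energy, give or take 0.3 kcal/mol in eight cases of ten; a single barrier is another matter: its median move, 0.2 kcal/mol, is at least twice the gap's, 0.1 kcal/mol; what is counted is what the change of the kind of energy does to a pair's gap, not the error of the harmonic treatment. The gap of this pair moves by 0.0 kcal/mol, which lies within the 0.3 kcal/mol that covers eight cases of ten; the order of the two holds, with the 4-cyanophenyl member the lower in electronic energy as in the zero-point-corrected energy.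

How often such an estimate holds was counted on some computed cases of the class; for further cases it may hold less often.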